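`CC(=O)N(C)[C:9](=[CH2:3])[CH2:7][N+:5](C)(C)[O-:2]`

Two molecules share a methylene C7 between the carbon C9 and the nitrogen N5. In `CC(=O)N(C)[C:9](=[CH2:3])[CH2:7][N+:5](C)(C)[O-:2]`, C9 is doubly bonded to the methylene C3, singly bonded to C7, and bears an acetyl(methyl)amino group. N5 bears two methyl groups and the oxygen O2, with a formal positive charge on N5 and a formal negative charge on O2. In `CCC(=O)[C:9](=[CH2:3])[CH2:7][N+:5](C)(C)[O-:2]`, a propanoyl group stands in that place on C9.

What happens to these atoms? For the acetyl(methyl)amino member the reaction is drawn as `CC(=O)N(C)[C:9](=[CH2:3])[CH2:7][N+:5](C)(C)[O-:2]>>CC(=O)N(C)[C:9]([CH2:3][O:2][N:5](C)C)=[CH2:7]`. C3-O2 forms and C7-N5 breaks. C9-C7 rises to a double bond, and C3-C9 drops to a single bond. The group that varies sits on C9, next to C3 and C7.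

What should that group do to the barrier? The forecaster reasoned that C9 would carry carbanion-like character at the transition state. It expected the propanoyl carbonyl to take up that electron density and to make C3 more electrophilic toward O2. It argued that the acetyl(methyl)amino group would remain a net donor into the alkene and would make C3 less electrophilic. The forecaster concluded that the propanoyl member should have the lower barrier. It guessed a size for the gap between the two members as well.

Energies are given in electronic energy at ωB97M-V/def2-TZVP//B3LYP-D3(BJ)/def2-SVP in the gas phase and a barrier is counted from the reactant at its lowest located minimum, unless something else is named. The blind forecast that the propanoyl member would have the lower barrier holds: the barrier in electronic energy above the reactant at its lowest located minimum at ωB97M-V/def2-TZVP//B3LYP-D3(BJ)/def2-SVP in the gas phase for the propanoyl member, 17.3 kcal/mol, is lower than that for the acetyl(methyl)amino member, 24.0 kcal/mol. As for the gap, the blind forecast of 3.0 kcal/mol for the gap by which the propanoyl member would lie below the other, both barriers taken in electronic energy above the reactant at its lowest located minimum at ωB97M-V/def2-TZVP//B3LYP-D3(BJ)/def2-SVP in the gas phase, came out 3.7 kcal/mol too small.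

How large is the effect of the one change? The barrier in electronic energy above the reactant at its lowest located minimum at ωB97M-V/def2-TZVP//B3LYP-D3(BJ)/def2-SVP in the gas phase of the acetyl(methyl)amino member lies 6.7 kcal/mol above that of the propanoyl member.

What differs at the two transition states? Bond orders are Wiberg bond orders in the IAO basis, at B3LYP-D3(BJ)/def2-SVP. C7 is joined to C9, and the bond to ask about there is C7-N5. The share of its change in bond order that C7-N5 has made at the transition state of the propanoyl member, 45%, is smaller than that at the transition state of the acetyl(methyl)amino member, 64%.

C3 is joined to C9 as well, and the bond to ask about there is C3-O2. C3-O2 has covered 36% of the way to its product bond order at the transition state of the acetyl(methyl)amino member, and C3-O2 has covered 41% of the way to its product bond order at the transition state of the propanoyl member.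

How do the two bonds stand against each other within each member? At the transition state of the acetyl(methyl)amino member, C7-N5 is further along than C3-O2. C7-N5 and C3-O2 are about equally far along at the transition state of the propanoyl member.

How evenly do they change? The synchronicity at the transition state of the acetyl(methyl)amino member, 0.72, is smaller than that at the transition state of the propanoyl member, 0.96.

What of their average, and of the place of the transition state on the path? The mean share of their change in bond order that the two forming and breaking bonds have made at the transition state of the propanoyl member, 43%, is smaller than that at the transition state of the acetyl(methyl)amino member, 50%, and the transition state is central in both members.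

Where does the step end? The reaction energy in electronic energy between the reactant and the product, each at its lowest located minimum at ωB97M-V/def2-TZVP//B3LYP-D3(BJ)/def2-SVP in the gas phase for the propanoyl member, -10.6 kcal/mol, and that for the acetyl(methyl)amino member, -10.1 kcal/mol, are about the same.

How high are the barriers at the level of the geometries? The barrier in electronic energy above the reactant at its lowest located minimum at B3LYP-D3(BJ)/def2-SVP in the gas phase for the acetyl(methyl)amino member, 13.4 kcal/mol, is higher than that for the propanoyl member, 10.0 kcal/mol.

Does the barrier go along with the share of its change that C7-N5 has made in this pair?

In this pair the lower barrier in electronic energy above the reactant at its lowest located minimum at ωB97M-V/def2-TZVP//B3LYP-D3(BJ)/def2-SVP in the gas phase goes with the smaller share of its change in bond order that C7-N5 has made at the transition state.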